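`C[CH2:8][C@@:1](C)(O)[CH2:4][O:2]N`

C1 carries a methyl group, a hydroxyl group and C8, the methylene carbon of an ethyl group. Next to it stands the methylene carbon C4, which bears O2, and O2 in turn bears an amino group. The reaction as drawn is `C[CH2:8][C@@:1](C)(O)[CH2:4][O:2]N>>C[CH2:8][CH2:4][C@@:1](C)(O)[O:2]N`. What can be trusted from the drawing alone? Only the connections. Two bonds form, C4-C8 and C1-O2, and two break, C1-C8 and C4-O2. C8 passes from C1 to C4, and O2 passes from C4 to C1. The methyl and hydroxyl groups stay on C1, and the nitrogen stays on O2. At the transition state the reacting atoms form a ring of four atoms.

The forecaster reasoned that this double shift would be costly. It argued that two strong bonds would be breaking while their replacements were still forming. The forecaster thought the hydroxyl group would help C1 bear electron deficiency. It reasoned that C4 would pull C8 toward itself, so that C4-C8 should form before C1-C8 broke. A bridged arrangement of this kind should put the transition state midway between the two ends. The forecaster concluded that the two migrations would move out of step and that the path should run in two stages.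

Now to the calculation. Energies are given in electronic energy at B3LYP-D3(BJ)/def2-SVP in the gas phase, unless something else is named, and a barrier is counted from the minimum at the reactant end of the path. Throughout, by bond order is meant the Wiberg bond order in the IAO basis.

Where do C8 and O2 stand on the climb? At 24% of the stretch of the path in which the bonds change the electronic energy at B3LYP-D3(BJ)/def2-SVP in the gas phase is 77.6 kcal/mol above the minimum at the reactant end of the path, with C4-C8 at 2.29 Å (bond order 0.15), C1-O2 at 2.42 Å (0.04), C1-C8 at 2.18 Å (0.54), C4-O2 at 1.83 Å (0.61).

Where does the transition state lie? The transition state comes at 37% of the stretch of the path in which the bonds change. On the place of the saddle point, the blind forecast that the transition state would be central holds: the four forming and breaking bonds have made 48% of their change in bond order at the transition state, on average: by that measure (under 40% early, over 60% late) it is central; where it lies on the way, in per cent of the stretch, is another measure.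

How high is this barrier? The calculation gives a barrier of 96.0 kcal/mol in electronic energy above the minimum at the reactant end of the path at ωB97M-V/def2-TZVP//B3LYP-D3(BJ)/def2-SVP in the gas phase. Beside that stands a barrier of 88.7 kcal/mol in electronic energy above the minimum at the reactant end of the path at B3LYP-D3(BJ)/def2-SVP in the gas phase. The blind forecast of 50.0 kcal/mol for the barrier in electronic energy above the minimum at the reactant end of the path at B3LYP-D3(BJ)/def2-SVP in the gas phase came out 38.7 kcal/mol too low.

Does C1-O2 keep pace with C1-C8? Along the path C1-O2 lags behind C1-C8. The blind forecast that C4-C8 would change before C1-C8 along the path has the numbers leaning against it: on the climb they put C1-C8 ahead, though not by enough on every measure for a firm call. Now the shape of the path: the forecast that the path would run in two stages does not hold: the path has a single stage.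

And where does O2 stand toward the close of the stretch, with C8 already on C4? At 99% of the stretch of the path in which the bonds change the electronic energy at B3LYP-D3(BJ)/def2-SVP in the gas phase is 13.8 kcal/mol above the minimum at the reactant end of the path, with C4-C8 at 1.54 Å (bond order 0.99), C1-O2 at 1.75 Å (0.71), C1-C8 at 2.55 Å (0.01), C4-O2 at 2.41 Å (0.01). At 99% of that stretch the path is not yet at its end: the energy there lies 22.2 kcal/mol above the minimum at the product end of the path. The calculation closes with a reaction energy of -8.4 kcal/mol in electronic energy between the minima at the two ends of the path at B3LYP-D3(BJ)/def2-SVP in the gas phase.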